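Which bonds have to be made and broken in `C[C:3]#[N+:1][O-:4].COC(=O)[C:2](Br)=[CH2:6]>>COC(=O)[C@:2]1(Br)[C:3](C)=[N:1][O:4][CH2:6]1`, and what sits at the atoms that react?

The step drawn here, read from left to right, is a 1,3-dipolar cycloaddition of a nitrile oxide to an alkene.

Two bonds have to be made: C3-C2 forms between the carbon of the nitrile oxide and the substituted alkene carbon, and O4-C6 forms between the oxygen and the methylene end. No bond is drawn as cut outright; what is lost is multiple-bond character. C2-C6 drops to a single bond, and C3-N1, a triple bond on the reactant side, is a double bond on the product side. The nitrile oxide `C[C:3]#[N+:1][O-:4]` has a methyl group on C3 and O4 on N1, with a formal positive charge on N1 and a formal negative charge on O4. The alkene `[CH2:6]=[C:2](Br)C(=O)OC` has a bromine atom and the methyl ester group on C2, and C6 is its methylene end. The product `COC(=O)[C@@:2]1(Br)[CH2:6][O:4][N:1]=[C:3]1C` is a neutral ring of five atoms, in the sequence C2, C3, N1, O4, C6, with no formal charges. In that ring C2 bears both the bromine atom and the ester group, and it is drawn as a stereocentre of one configuration.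

One set of geometries, optimised at B3LYP-D3(BJ)/def2-SVP, serves both levels; electronic energies in the gas phase are used throughout; a reaction energy is the difference between the separate, relaxed molecules of the two sides.

From B3LYP/def2-SVP to B3LYP-D3(BJ)/def2-SVP this step's reaction energy goes from -34.4 kcal/mol to -42.0 kcal/mol: a shift of -7.6 kcal/mol.

Over 1,539 counted steps of this class, the shift has its median at -7.3 kcal/mol; -8.8 kcal/mol to -5.9 kcal/mol holds eight of ten; among those counted, this step lies inside that span.

With a further step of this class in hand, its reaction energy at B3LYP/def2-SVP less 7.3 kcal/mol stands for the one at B3LYP-D3(BJ)/def2-SVP, with a margin of 1.5 kcal/mol (how far that span reaches from its median); the margin tells how well the one level can stand in for the other in this class, not how accurate either is.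

This step by the rule: -34.4 kcal/mol less 7.3 kcal/mol comes to -41.7 kcal/mol; the value computed at B3LYP-D3(BJ)/def2-SVP is -42.0 kcal/mol; the two values lie 0.3 kcal/mol apart, inside the margin.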